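`O=[c:6]1[n:7][cH:1]o[nH:4]1`

Four atoms carry the whole change, N4, C1, N7 and C6, and at the saddle point they close a ring of four atoms. What has to be known before any number is worth asking for? The connectivity. The reactant `O=[c:6]1[n:7][cH:1]o[nH:4]1` is a five-membered ring. In it N4 bears a hydrogen and is bonded both to the ring oxygen and to the carbonyl carbon C6, while C1 lies between that oxygen and N7. The product `O=[C:6]=[N:7][CH:1]1O[NH:4]1` is a three-membered ring of C1, the oxygen and N4, with an isocyanate group hanging from C1 through N7. The full step is `O=[c:6]1[n:7][cH:1]o[nH:4]1>>O=[C:6]=[N:7][CH:1]1O[NH:4]1`.

Reading the two drawings against each other, N4-C1 forms and N4-C6 breaks. N4 lets go of the carbonyl carbon and attaches to the carbon on the other side of N7, and the oxygen keeps both of its neighbours throughout.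

A sceptic asks next where the structures come from. The saddle point and the minima on both sides of it were optimised at B3LYP-D3(BJ)/def2-SVP, and each further level is a single point on those structures. A convention is also needed before an energy can mean anything: unless something else is named, an energy here is an electronic energy at B3LYP-D3(BJ)/def2-SVP in the gas phase, and a barrier is counted from the minimum at the reactant end of the path.

How high is the climb at the level that found the geometries? For this rearrangement the calculation gives a barrier of 75.5 kcal/mol in electronic energy above the minimum at the reactant end of the path at B3LYP-D3(BJ)/def2-SVP in the gas phase. And where does the product end lie? The same level assigns the step a 26.0 kcal/mol reaction energy in electronic energy between the minima at the two ends of the path at B3LYP-D3(BJ)/def2-SVP in the gas phase.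

How much of that number belongs to the level, and how much to the molecule? The nearest name comes first, with the same basis set. Here the step has a barrier of 75.3 kcal/mol in electronic energy above the minimum at the reactant end of the path at B3LYP/def2-SVP//B3LYP-D3(BJ)/def2-SVP in the gas phase. As for the difference, set against B3LYP-D3(BJ)/def2-SVP, B3LYP/def2-SVP//B3LYP-D3(BJ)/def2-SVP moves the barrier, counted from the minimum at the reactant end of the path, by 0.2 kcal/mol, which counts as about the same, both in electronic energy in the gas phase. The two ends of the path are separated by a 25.4 kcal/mol reaction energy in electronic energy between the minima at the two ends of the path at B3LYP/def2-SVP//B3LYP-D3(BJ)/def2-SVP in the gas phase.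

What does the next name say, with its own basis set? The ring contraction now carries a barrier of 74.1 kcal/mol in electronic energy above the minimum at the reactant end of the path at M06-2X/def2-TZVP//B3LYP-D3(BJ)/def2-SVP in the gas phase. In the comparison, set against B3LYP-D3(BJ)/def2-SVP, M06-2X/def2-TZVP//B3LYP-D3(BJ)/def2-SVP lowers the barrier, counted from the minimum at the reactant end of the path, by 1.4 kcal/mol, both in electronic energy in the gas phase. For the product end this level yields a 23.1 kcal/mol reaction energy in electronic energy between the minima at the two ends of the path at M06-2X/def2-TZVP//B3LYP-D3(BJ)/def2-SVP in the gas phase.

One name remains, on the same basis set as the one just asked. It returns a barrier of 73.6 kcal/mol in electronic energy above the minimum at the reactant end of the path at ωB97M-V/def2-TZVP//B3LYP-D3(BJ)/def2-SVP in the gas phase, and for the step as a whole a 25.2 kcal/mol reaction energy in electronic energy between the minima at the two ends of the path at ωB97M-V/def2-TZVP//B3LYP-D3(BJ)/def2-SVP in the gas phase. How does that barrier stand against the starting value? Set against B3LYP-D3(BJ)/def2-SVP, ωB97M-V/def2-TZVP//B3LYP-D3(BJ)/def2-SVP lowers the barrier, counted from the minimum at the reactant end of the path, by 1.9 kcal/mol, both in electronic energy in the gas phase.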